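How far apart do two kinds of calculation place the barrier of this step, and what allowance carries over to a next step of its class? As drawn in `[H]/[O+:7]=[C-:9]\[CH2:6][C:2](N)=O>>N[C:2](=O)[C:9]([OH:7])=[CH2:6]`, the amide carbon C2 carries an amino group and a carbonyl oxygen and sits next to the methylene carbon C6, whose other neighbour is C9. A class here gathers steps in which the same bonds change; in this step a carbon-carbon bond forms, a carbon-carbon bond breaks, a carbon-carbon single bond becomes a double bond and a carbon-oxygen double bond becomes a single bond; its fellow members are steps that start from one molecule, from a public data set, recomputed here. In the steps of one class the same bonds change and the same ones share an atom; the members have at most 10 non-hydrogen atoms. The reactant is a three-carbon chain with the amide group at one end. At the other end stands C9, which has two neighbours, C6 and O7, and carries a formal negative charge. C9 is joined to O7 by a double bond, and O7 bears a hydrogen and a formal positive charge. C6 has two hydrogens and is single-bonded to both C2 and C9. In the step, C2-C6 breaks and C2-C9 forms, and the amide group passes from C6 to C9. C9-O7 drops to a single bond and C9-C6 rises to a double bond. At the saddle point, C2, C6 and C9 form a three-membered ring, with O7 outside it. The product has no formal charges: C9 now bears the amide group and a hydroxyl group, and C6 is a terminal methylene carbon. Geometries from B3LYP-D3(BJ)/def2-SVP; on them electronic energies in the gas phase, barriers from the minimum at the reactant end of the path. 28.0 kcal/mol at M06-2X/def2-TZVP, 29.5 kcal/mol at ωB97M-V/def2-TZVP: this step's barrier moves by +1.5 kcal/mol between the two. The class's own record, 62 steps computed alike: a median move of +1.8 kcal/mol, eight of ten from +1.2 kcal/mol to +3.1 kcal/mol: this step lies inside that span. For a next step computed alike expect the barrier at ωB97M-V/def2-TZVP within 1.3 kcal/mol of its barrier at M06-2X/def2-TZVP plus the class's median: in the class itself that held for eight of ten or more of the steps. If nothing is added, this step's barrier at M06-2X/def2-TZVP is 1.5 kcal/mol off the one at ωB97M-V/def2-TZVP; with the median added the sum reads 29.8 kcal/mol and misses by 0.3 kcal/mol: within the allowance. This step is itself among the 62 steps counted.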